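The reaction `O=[C:2]1[O:9][C@H:8]2C[C@@H:6]12>>O=[C:2]=[CH:6]C[CH:8]=[O:9]` asks for two bonds to be broken, C8-C6 and C2-O9. A carbon-carbon bond breaks, a carbon-oxygen bond breaks, a carbon-carbon single bond becomes a double bond and a carbon-oxygen single bond becomes a double bond: this step and the other members of its class, steps that start from one molecule, taken from two public data sets and computed anew, share this pattern of bonds. Membership goes by the changing bonds and by which of them share an atom, not by what else the molecule bears; the largest member has 9 non-hydrogen atoms.

The reactant is a bicyclic lactone with five ring atoms and one exocyclic oxygen. Its four-membered ring runs through C2, O9, C8 and C6. C2 is the carbonyl carbon and bears the exocyclic oxygen, and O9 is the ring oxygen between C2 and C8. Its three-membered ring consists of C6, C8 and an unlabelled methylene carbon, and the two rings share the C8-C6 bond. C6 and C8 are the ring-fusion carbons: each is a stereocentre, bears one hydrogen and is bonded to the methylene carbon. At the saddle point the reacting atoms C2, C6, C8 and O9 form a ring of four atoms. The product is an open chain in which the methylene carbon links a ketene to an aldehyde. C2-C6 rises to a double bond, which makes C2 the central ketene carbon and leaves C6 with one hydrogen. O9-C8 rises to a double bond, which makes C8 the aldehyde carbon, with one hydrogen, and O9 the aldehyde oxygen.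

Barriers from the minimum at the reactant end of the path, in electronic energy, in the gas phase, on geometries optimised at B3LYP-D3(BJ)/def2-SVP. This step's barrier reads 23.1 kcal/mol at B3LYP-D3(BJ)/def2-SVP and 26.0 kcal/mol at ωB97M-V/def2-TZVP, a move by +2.9 kcal/mol. For that change the class's median is +3.8 kcal/mol over 99 steps computed alike; eight of ten lie between +1.7 kcal/mol and +5.4 kcal/mol; this step lies inside that span. The barrier at B3LYP-D3(BJ)/def2-SVP with the class's median added came within 2.1 kcal/mol of the barrier at ωB97M-V/def2-TZVP in eight of ten or more of these steps: allow for as much on a next step of the class. Left as it stands, this step's 23.1 kcal/mol at B3LYP-D3(BJ)/def2-SVP lies 2.9 kcal/mol from its barrier at ωB97M-V/def2-TZVP; once the median is added the distance is 0.9 kcal/mol (the sum: 26.9 kcal/mol): within the allowance. The 99 steps counted include this step.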